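`C=C[C:7]#[N+:4][O-:5].CC(=O)O[CH:1]=[C:2](C)C`

The bonds of this step change in a ring of five reacting atoms at the saddle point, C7, N4, O5, C2 and C1, and the reaction as drawn is `C=C[C:7]#[N+:4][O-:5].CC(=O)O[CH:1]=[C:2](C)C>>C=C[C:7]1=[N:4][O:5][C:2](C)(C)[C@H:1]1OC(C)=O`. Three of these atoms belong to the nitrile oxide `C=C[C:7]#[N+:4][O-:5]`, a chain that runs from C7 through N4 to O5, with a triple bond between C7 and N4 and a single bond between N4 and O5. As drawn, N4 carries a formal positive charge and O5 a formal negative charge, and a vinyl group stands on C7. The other two atoms belong to the enol acetate `CC(=O)O[CH:1]=[C:2](C)C`, where C1 and C2 are joined by a double bond. C1 carries one hydrogen and the oxygen of the acetate group, while C2 carries two methyl groups. The two ends of the chain are the atoms that take up new partners: C7 meets C1, and O5 meets C2. Thus C7-C1 forms and O5-C2 forms in the same step, and the two reactants become one molecule. Two bonds form, and none is drawn as breaking. C7-N4 drops to a double bond, and C1-C2 drops to a single bond. N4-O5 is drawn single in reactant and product alike. The product `C=C[C:7]1=[N:4][O:5][C:2](C)(C)[C@H:1]1OC(C)=O` is an isoxazoline: its five-membered ring runs C7, N4, O5, C2, C1 and back to C7, and it bears no formal charge. In this ring the acetate-bearing C1 stands next to C7, and the dimethyl-substituted C2 stands next to O5. C1 is a stereocentre as drawn. The vinyl group on C7 and the acetate group on C1 keep all their bonds.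

No structure was relaxed in a solvent: each number there rests on single points at the gas-phase geometries and is set against the gas phase; energies are electronic, at B3LYP-D3(BJ)/def2-SVP, the barrier counted from the complex of the two partners; 0.5 kcal/mol or less counts as about the same. The calculation gives this cycloaddition a barrier of 19.0 kcal/mol in the gas phase. In the conductor-like model acetonitrile leaves the barrier unchanged to the tenth of a kcal/mol and toluene leaves it unchanged to the tenth of a kcal/mol: both count as about the same as in the gas phase. In SMD acetonitrile lowers the barrier by 0.2 kcal/mol and toluene raises it by 0.3 kcal/mol: both count as about the same as in the gas phase. Which of the two continuum models is used, the conductor-like one or SMD, moves the barrier by no more than 0.5 kcal/mol for either solvent. Charges are IAO charges. The labelled atoms are C7, the nitrile carbon that bears the vinyl group, N4 and O5 of the nitrile oxide, and C1 and C2 of the alkene unit, and at them C7-C1 and O5-C2 form, C7-N4 drops to a double bond and C1-C2 drops to a single bond. Signs aside, the labelled atoms bear about as much charge at the transition state as at the reactant end of the path. Of every 100 steps computed alike whose labelled atoms bear about as much charge, signs aside, at the transition state, acetonitrile in the conductor-like model lowers the barrier in 51, leaves it about the same in 33 and raises it in 16: this step is one of the 33 with about the same barrier; in SMD acetonitrile leaves this step's barrier about the same.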